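Which bonds have to be made and which have to be broken, and between which labelled atoms, in `C/[CH:6]=[N+:4](/C)[O-:2].N#CC[N:8]=[CH2:3]>>C[C@@H:6]1[N:4](C)[O:2][CH2:3][N:8]1CC#N`? As drawn, from left to right, this step is a 1,3-dipolar cycloaddition of a nitrone to an imine. Start on the left, with the nitrone. C6 bears a methyl group and one hydrogen and is double-bonded to N4. N4 carries the positive formal charge, a methyl group and O2, and O2 carries the negative formal charge. In the imine, C3 is a methylene end, double-bonded to N8, and N8 bears the cyanomethyl group. What has to be made? Two new bonds: C6-N8 forms between the nitrone's carbon and the imine's nitrogen, and O2-C3 forms between the nitrone's oxygen and the methylene end. And what has to be broken? No bond is lost outright: C6-N4 drops to a single bond, and N8-C3 drops to a single bond. The transition state has the endo shape. What is new in the product is a ring of five atoms, with both formal charges gone. C6 now bears four different substituents, the methyl group, the hydrogen, N4 and N8, and you find it drawn as a stereocentre. C3 is now a methylene group between O2 and N8.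

The two barriers told here count from the separated molecules; in this class two molecules meet at the saddle point; all at B3LYP-D3(BJ)/def2-SVP, geometries and harmonic frequencies too, as ideal gases at 298.15 K and 1 atm each. Three terms lead from the electronic barrier to the free energy of activation: zero-point energy, thermal enthalpy, and minus the temperature times the entropy, each as a change. The electronic barrier of this step, 3.6 kcal/mol, becomes 19.4 kcal/mol in free energy: the correction amounts to +15.8 kcal/mol. Two molecules become one unit at the saddle point, so free motion turns into vibration: the entropy term alone comes to +14.6 kcal/mol. +15.0 kcal/mol is the median correction over 64 of the class's steps, and +14.4 kcal/mol to +15.8 kcal/mol holds four in five of them; the step told here lies at the upper end of that range. A margin of 0.8 kcal/mol around the electronic barrier plus 15.0 kcal/mol took in at least four in five of these steps: keep it for a further step. This step's own sum, 18.6 kcal/mol, misses the computed 19.4 kcal/mol by 0.8 kcal/mol: inside the margin.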